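`C1C[N+:3]([O-:5])=[CH:4]C1.CC/[CH:9]=[N:1]/C`

C4-N1 and O5-C9 are the two bonds that have to be made, and the drawing shows where: `C1C[N+:3]([O-:5])=[CH:4]C1.CC/[CH:9]=[N:1]/C>>CC[C@H:9]1[O:5][N:3]2CCC[C@@H:4]2[N:1]1C`. As drawn, from left to right, this step is a 1,3-dipolar cycloaddition of a nitrone to an imine. As for breaking, the drawing severs no link between two atoms: C4-N3 drops to a single bond, and N1-C9 drops to a single bond.

Take nothing on trust, and check the partners atom by atom. The nitrone `[O-:5][N+:3]1=[CH:4]CCC1` is a ring of five atoms, made up of N3, C4 and three methylene carbons. N3 carries the formal positive charge, and O5, attached to N3, carries the formal negative charge. In the imine `CC/[CH:9]=[N:1]/C`, C9 bears the ethyl group and a hydrogen, while N1 bears the methyl group. C4 has to meet N1, and O5 has to meet C9. The drawn product `CC[C@H:9]1[O:5][N:3]2CCC[C@@H:4]2[N:1]1C` keeps the old ring and adds another: O5, N3, C4, N1 and C9 close a new ring of five atoms, with N3 and C4 shared between the two rings. C4 and C9 are stereocentres in that drawing, and no atom carries a formal charge any more.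

In the transition state of this path, the reacting atoms form a ring of five atoms, and the arrangement is exo: the ethyl group on C9 points away from N3.

Any number deserves a look at its terms. Energies are given in electronic energy at B3LYP-D3(BJ)/def2-SVP in the gas phase and a barrier is counted from the complex of the two partners, unless something else is named. Charges are IAO charges and bond orders are Wiberg bond orders in the IAO basis.

Now take the atoms C4 and N1, and the atoms O5 and C9. How far apart do they stand on the way up? 24% of the way along the stretch of the path in which the bonds change, the electronic energy at B3LYP-D3(BJ)/def2-SVP in the gas phase lies 8.1 kcal/mol above the complex of the two partners; C4-N1 measures 2.39 Å (bond order 0.12), O5-C9 measures 2.29 Å (0.14).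

Where does the transition state lie? The transition state comes at 56% of the stretch of the path in which the bonds change. And how high does it stand? The calculation finds a barrier of 15.2 kcal/mol at B3LYP-D3(BJ)/def2-SVP in the gas phase, in electronic energy, above the complex of the two partners. Right beside it stands a barrier of 16.4 kcal/mol at ωB97M-V/def2-TZVP//B3LYP-D3(BJ)/def2-SVP in the gas phase, in electronic energy, above the complex of the two partners. How far have the two forming bonds come at that saddle point? The two forming bonds have made 44% of their change in bond order at the transition state, on average: by that measure (under 40% early, over 60% late) it is central; where it lies on the way, in per cent of the stretch, is another measure. The path has a single stage.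

Attention stays on the same four atoms, C4 and N1, O5 and C9. What do C4-N1 and O5-C9 look like at the far edge of the stretch? 100% of the way along the stretch of the path in which the bonds change, the electronic energy at B3LYP-D3(BJ)/def2-SVP in the gas phase lies 5.9 kcal/mol below the complex of the two partners; C4-N1 measures 1.50 Å (bond order 0.95), O5-C9 measures 1.53 Å (0.85). The path goes on beyond the point at 100% of that stretch: the energy there is still 4.3 kcal/mol above the minimum at the product end of the path. The step comes with a -10.2 kcal/mol reaction energy at B3LYP-D3(BJ)/def2-SVP in the gas phase, in electronic energy, between the minima at the two ends of the path.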